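Which bonds have to be made and broken in `C[C:2](=[O:1])[C:3](C1CCC1)=[C:10]=[O:4].C[C:5](C(F)(F)F)=[O:7]>>C[C:2]1=[C:3](C2CCC2)[C:10](=[O:4])[O:7][C@:5](C)(C(F)(F)F)[O:1]1`, and what barrier does the calculation give for this step?

As drawn, from left to right, this step is a [4+2] cycloaddition of an alpha-oxoketene with a carbonyl compound to a 1,3-dioxin-4-one.

The bonds to be made are O1-C5 and C10-O7, and the remaining drawn changes lie in the bond orders of C2-C3, O1-C2, C3-C10 and C5-O7. The ketene partner, `C[C:2](=[O:1])[C:3](=[C:10]=[O:4])C1CCC1`, has a ketene unit in which C3 is doubly bonded to C10 and C10 is doubly bonded to O4. C3 also bears a cyclobutyl group and an acetyl group, whose carbonyl carbon C2 holds O1 by a double bond and carries a methyl group. The atoms O1, C2, C3 and C10 thus form a chain of four atoms with a double bond at C3 and another at C2. The carbonyl partner, `C[C:5](=[O:7])C(F)(F)F`, is a ketone: C5 is doubly bonded to O7 and bears a methyl group and a trifluoromethyl group.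

O1-C5 forms at one end of the chain, and C10-O7 forms at the other. C2-C3 rises to a double bond and O1-C2 drops to a single bond. C3-C10 drops to a single bond, and C5-O7 drops to a single bond. The cyclobutyl group carries no labelled atom, and none of its bonds changes.

The product, `C[C:2]1=[C:3](C2CCC2)[C:10](=[O:4])[O:7][C@:5](C)(C(F)(F)F)[O:1]1`, holds a new six-membered ring of O1, C2, C3, C10, O7 and C5. In it C5 bears two ring oxygens, the methyl group and the trifluoromethyl group, and is drawn as a stereocentre; the new ring double bond joins C2 and C3; and C10 bears O4 as its carbonyl oxygen beside the ring oxygen O7.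

On geometries from B3LYP-D3(BJ)/def2-SVP throughout: electronic energies in the gas phase, with barriers from the separated molecules.

Between B3LYP/def2-SVP and B3LYP-D3(BJ)/def2-SVP this step's barrier moves by -7.9 kcal/mol: from 11.0 kcal/mol to 3.1 kcal/mol.

The class's own record, 43 steps computed alike: a median move of -6.6 kcal/mol, eight of ten from -7.9 kcal/mol to -5.5 kcal/mol: this step lies at the lower edge of that span.

For a next step of this class computed alike: add the class's median to the barrier at B3LYP/def2-SVP and allow for 1.3 kcal/mol: so near the sum came to the barrier at B3LYP-D3(BJ)/def2-SVP in eight of ten or more of these steps.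

On this step itself 11.0 kcal/mol with the median added gives 4.4 kcal/mol, 1.3 kcal/mol from the 3.1 kcal/mol at B3LYP-D3(BJ)/def2-SVP: within that allowance.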